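`C1C[C:3](=[CH2:2])[C:7]1=[CH2:8].FC(F)[CH:9]=[O:5]`

Look at what hangs on the carbonyl carbon, because that is the one thing that varies here. All five reactions use the same diene, `[CH2:8]=[C:7]1CC[C:3]1=[CH2:2]`, a four-membered ring with a methylene group on each of two neighbouring ring carbons. In the labelled drawing those ring carbons are C3 and C7, and the methylene ends are C2 and C8. The other partner is an aldehyde every time: a carbonyl carbon, C9, double-bonded to O5, with one hydrogen and one varied group on it. The five aldehydes are `O=CC(F)F` with a difluoromethyl group, `CC(=O)OCC=O` with an acetoxymethyl group, `O=CC1CCC1` with a cyclobutyl group, `CCCC=O` with a propyl group and `O=CC1OCCO1` with a 1,3-dioxolan-2-yl group.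

Drawn out for the difluoromethyl member, the reaction is `C1C[C:3](=[CH2:2])[C:7]1=[CH2:8].FC(F)[CH:9]=[O:5]>>FC(F)[C@@H:9]1[CH2:8][C:7]2=[C:3](CC2)[CH2:2][O:5]1`. Two bonds form, C8-C9 and C2-O5, and the same two form in every member. At the transition state the reacting atoms make a ring of six atoms: C2, C3, C7, C8, C9 and O5. C9-O5 drops to a single bond, C8-C7 drops to a single bond, C3-C2 drops to a single bond, and C7-C3 rises to a double bond. In the product `FC(F)[C@@H:9]1[CH2:8][C:7]2=[C:3](CC2)[CH2:2][O:5]1` the four-membered ring of the diene is still there, and it now shares C7-C3 with the new ring that holds O5.

The varied group stays outside that new ring, attached to C9, so the atom to sort by is the carbon bonded directly to C9. In the difluoromethyl group that carbon bears two fluorines, and in the 1,3-dioxolan-2-yl group it bears two ring oxygens. In the acetoxymethyl group it bears a single oxygen, the one of the ester group, plus two hydrogens. In the cyclobutyl group it is a ring carbon with two carbon neighbours besides C9, and in the propyl group it is a chain methylene with one carbon neighbour besides C9. As drawn, then, the groups fall into three sets: two heteroatoms on the attached carbon, one heteroatom, and none.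

The forecaster reasoned that the barrier would depend mainly on how low the empty orbital of the aldehyde would lie. It reasoned that a group drawing electron density from C9 would lower that orbital and the barrier with it. Alkyl groups pushing density onto C9 should do the opposite. The forecaster expected that the difluoromethyl group would give the lowest barrier, with its two fluorines on the attached carbon. The two oxygens of the 1,3-dioxolan-2-yl group should put that member next. The single oxygen of the acetoxymethyl group should withdraw less and place that member behind it. The forecaster judged that the two alkyl aldehydes would be the least activated. It thought that the flexible propyl chain could turn away from the diene. The branched cyclobutyl group should donate more strongly and get in the diene's way. The forecaster concluded that cyclobutyl would have the highest barrier of the five and that propyl would sit just below it.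

Now to the climb itself. Unless something else is named, barriers are counted from the separated molecules and given in electronic energy, in the gas phase, at ωB97M-V/def2-TZVP//B3LYP-D3(BJ)/def2-SVP. The blind forecast that the barriers would rise in the order the difluoromethyl member, the 1,3-dioxolan-2-yl member, the acetoxymethyl member, the propyl member and the cyclobutyl member does not hold: in rising order of the barrier in electronic energy above the separated molecules at ωB97M-V/def2-TZVP//B3LYP-D3(BJ)/def2-SVP in the gas phase: the 1,3-dioxolan-2-yl member, 18.3 kcal/mol, and the difluoromethyl member, 18.6 kcal/mol, about the same; the acetoxymethyl member, 23.5 kcal/mol; the cyclobutyl member, 24.9 kcal/mol; the propyl member, 26.7 kcal/mol. The five aldehydes cover a range of 8.4 kcal/mol between the lowest and the highest value of the barrier in electronic energy above the separated molecules at ωB97M-V/def2-TZVP//B3LYP-D3(BJ)/def2-SVP in the gas phase in the series.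

Next comes the energy of the whole reaction, from the separate molecules to the product. In rising order of the reaction energy in electronic energy between the separate, relaxed molecules of the two sides at ωB97M-V/def2-TZVP//B3LYP-D3(BJ)/def2-SVP in the gas phase: the difluoromethyl member, -30.3 kcal/mol; the 1,3-dioxolan-2-yl member, -28.6 kcal/mol; the acetoxymethyl member, -24.2 kcal/mol, and the cyclobutyl member, -24.1 kcal/mol, about the same; the propyl member, -23.0 kcal/mol. Does the reaction energy go along with the barrier here? Among the five members, in every pair that differs in both, the lower barrier in electronic energy above the separated molecules at ωB97M-V/def2-TZVP//B3LYP-D3(BJ)/def2-SVP in the gas phase goes with the lower reaction energy between the separate, relaxed molecules of the two sides; in one further pair the barrier differs though the reaction energy does not.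

The next place to look is the saddle point itself, where the two new bonds are partly made. In what comes now, the bond orders are of Wiberg's kind, in the IAO basis and the charges are IAO charges, at B3LYP-D3(BJ)/def2-SVP. The two groups with two heteroatoms on the attached carbon give lengths of 1.95 Å for C8-C9 and 2.15 Å for C2-O5 at the transition state of the difluoromethyl member and lengths of 1.94 Å for C8-C9 and 2.15 Å for C2-O5 at the transition state of the 1,3-dioxolan-2-yl member. The acetoxymethyl group, with its one oxygen there, comes with lengths of 1.98 Å for C8-C9 and 2.07 Å for C2-O5 at the transition state of the acetoxymethyl member. The two groups made of carbon and hydrogen alone give lengths of 2.00 Å for C8-C9 and 2.01 Å for C2-O5 at the transition state of the cyclobutyl member and lengths of 1.99 Å for C8-C9 and 2.04 Å for C2-O5 at the transition state of the propyl member. Does the C8-C9 distance at the transition state go along with the barrier? Among the five members, in every pair that differs in both, the lower barrier in electronic energy above the separated molecules at ωB97M-V/def2-TZVP//B3LYP-D3(BJ)/def2-SVP in the gas phase goes with the shorter C8-C9 distance at the transition state; in four further pairs the barrier differs though that distance does not. And the C2-O5 distance at the transition state? Among the five members, in every pair that differs in both, the lower barrier in electronic energy above the separated molecules at ωB97M-V/def2-TZVP//B3LYP-D3(BJ)/def2-SVP in the gas phase goes with the longer C2-O5 distance at the transition state; in two further pairs the barrier differs though that distance does not.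

Inside a single member the two new bonds can also be set against each other. At the transition state of the difluoromethyl member, C8-C9 is further along than C2-O5, and at the transition state of the 1,3-dioxolan-2-yl member, C8-C9 is further along than C2-O5. In the same way, C8-C9 is further along than C2-O5 at the transition state of the acetoxymethyl member, and C8-C9 is further along than C2-O5 at the transition state of the propyl member. As for where the saddle point sits on the path, the transition state is central in all five members.

The final comparison is the charge on C9, the atom that carries the varied group. In rising order of the charge on C9 at the transition state: the 1,3-dioxolan-2-yl member, 0.13 e, and the difluoromethyl member, 0.13 e, about the same; the acetoxymethyl member, 0.16 e, and the cyclobutyl member, 0.16 e, and the propyl member, 0.17 e, about the same.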